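`C[C:9](C(F)(F)F)=[CH2:3].O=[N+]([O-])c1cccc([C:4](=[O:7])[O:8][OH:1])c1>>C[C@@:9]1(C(F)(F)F)[CH2:3][O:1]1.O=[N+]([O-])c1cccc([C:4]([OH:7])=[O:8])c1`

`C[C:9](C(F)(F)F)=[CH2:3].C1CC1[C:4](=[O:7])[O:8][OH:1]>>C[C@:9]1(C(F)(F)F)[CH2:3][O:1]1.C1CC1[C:4]([OH:7])=[O:8]`

The two reactions shown share their class: either one, taken from left to right as drawn, is an epoxidation of an alkene by a peracid (the Prilezhaev reaction).

Both reactions use the same alkene, and both use a peracid with the same working end. On the left-hand side of each stand two molecules. The alkene has a C3-C9 double bond, with C3 as a methylene end and C9 carrying a methyl group and a trifluoromethyl group. The peracid has C4 double-bonded to O7 and singly bonded to O8, and O8 carries O1, which carries H1. On the right-hand side of each stand again two molecules: an epoxide, with C3, C9 and O1 in a three-membered ring, and a carboxylic acid, with the former H1 now on O7.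

Three bonds are new on the right: C3-O1, C9-O1 and H1-O7. Two are gone: O1-H1 and O1-O8. C3-C9 drops to a single bond, as does C4-O7, and O8-C4 rises to a double bond.

The one thing changed is the group on C4: a 3-nitrophenyl group in the 3-nitrophenyl member, a cyclopropyl group in the cyclopropyl member. The alkene and the epoxide carry neither group. On both sides of each reaction the group is attached directly to C4 through a ring carbon, and C4 is itself an atom whose bonds change.

Neither the kind of energy nor the level changes: each number is an electronic reaction energy at B3LYP-D3(BJ)/def2-SVP; a difference of 1.0 kcal/mol or less is too close to call; above that, the lower reaction energy is the more negative or less positive one; the four numbers rest on the structures optimised in the gas phase; one definition serves both members: right-hand side less left-hand side, taken between the separate, relaxed molecules of the two sides.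

In the gas phase, -49.8 kcal/mol is computed as the reaction energy of the 3-nitrophenyl member, -47.9 kcal/mol as that of the cyclopropyl member; the two differ by 1.9 kcal/mol, with the 3-nitrophenyl member the lower.

Taken in a conductor-like polarizable continuum model of toluene, the reaction energy is -51.2 kcal/mol in the 3-nitrophenyl member's case and -49.3 kcal/mol in the cyclopropyl member's: a difference of 1.9 kcal/mol, and the 3-nitrophenyl member lies lower.

The difference, the cyclopropyl member's reaction energy less the 3-nitrophenyl member's, is what a formal exchange would cost or give: the cyclopropyl member's reaction forwards together with the 3-nitrophenyl member's backwards.

From the gas phase to the conductor-like model of toluene, -1.4 kcal/mol is the shift of the 3-nitrophenyl member's reaction energy and -1.4 kcal/mol that of the cyclopropyl member's; the difference is +1.9 kcal/mol both times: unchanged to the tenth.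

In this class, where 570 pairs of 412 reactions are counted, one reaction energy shifts by 1.5 kcal/mol and a pair's difference by 0.2 kcal/mol (median sizes); in eight pairs out of ten the difference changes by 0.5 kcal/mol at most; a lower member is named in the gas phase in 314 pairs; in the conductor-like model of toluene that member stays lower in 302, gives way in none, and the call is too close in 12; this pair is part of that count.

Looking ahead to the next pair of this class, the difference in the gas phase serves as the estimate in the conductor-like model of toluene, to within 0.5 kcal/mol eight times out of ten; in 302 of the 314 ranked pairs the lower member stays the same; the 0.2 kcal/mol of a difference compares with 1.5 kcal/mol for a reaction energy on its own: at least double; what is measured is the change of medium, not the error of the continuum model.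

The rule holds exactly here: the difference is the same to the tenth at both settings; the ranking is the same both times: the 3-nitrophenyl member lies lower in the gas phase and in the conductor-like model of toluene.

How often such an estimate holds was counted on some computed cases of the class; for further cases it may hold less often.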